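On seeing `C[N:6]([CH:7]=[O:9])C[CH:4](O)[OH:1]` and `C[N:6]([CH2:7][OH:9])C[C:4](=[O:1])O`, the forecaster thought of a double hydrogen transfer inside one molecule. The forecaster pictured H4 leaving C4 as a hydride for C7 while the proton H1 would pass from O1 to O9. It reasoned that both transfers should run through one cyclic arrangement of the reacting atoms.

How high should the barrier be? The forecaster argued that a hydride passing between two carbon atoms with nothing to catalyse it should be costly even with a proton relay beside it. It reasoned that the lone pair on N6 would make C7 a poorer acceptor of hydride, and that the short tether through the methylene group and N6 would add to the cost.

Where should the hydrogens stand at the saddle point? The forecaster expected H4 to be roughly midway between C4 and C7, with C4-H4 clearly stretched. The forecaster thought the proton transfer would be the easier part. It expected H1 to have moved only a short way from O1, since the two oxygen atoms should sit close to each other. The forecaster guessed a central transition state.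

What do the drawn structures fix? The labelled reaction is `C[N:6](C[CH:4](O)[OH:1])[CH:7]=[O:9]>>C[N:6](C[C:4](O)=[O:1])[CH2:7][OH:9]`. C7-H4 forms and O9-H1 forms. C4-H4 breaks and O1-H1 breaks. C4-O1 rises to a double bond, and C7-O9 drops to a single bond. At the transition state six of the named atoms form a ring, namely C4, H4, C7, O9, H1 and O1, while N6 lies outside it.

How long is the carbon-hydrogen bond that is given up? The optimised structures have C4-H4 measuring 1.11 Å at the reactant end of the path and C4-H4 measuring 1.37 Å at the transition state. The forecast of 1.35 Å for C4-H4 came out 0.02 Å too short, which counts as a hit.

How long is the oxygen-hydrogen bond that is given up? The starting minimum shows O1-H1 measuring 0.98 Å at the reactant end of the path, and the saddle point shows O1-H1 measuring 1.38 Å at the transition state. On this distance, the forecast of 1.15 Å for O1-H1 came out 0.23 Å too short.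

What of the two new bonds? At the saddle point the geometry has C7-H4 measuring 1.54 Å and O9-H1 measuring 1.09 Å. The motion across the saddle point carries a single imaginary frequency of 1275i cm-1. Within that mode, C4-H4 makes up 42% of the stretching of the four forming and breaking bonds in the imaginary mode, and C7-H4 makes up 34% of the stretching of the four forming and breaking bonds in the imaginary mode.

How far has each bond come? A convention is needed here: charges are IAO charges and bond orders are Wiberg bond orders in the IAO basis, at B3LYP-D3(BJ)/def2-SVP. For the two bonds to H1, O1-H1 stands at 68% of its change in bond order at the transition state, and O9-H1 stands at 68% of its change in bond order. For the two bonds to H4, C4-H4 stands at 44% of its change in bond order, and C7-H4 stands at 39% of its change in bond order. Across the set, the four forming and breaking bonds have made 55% of their change in bond order on average. The calculation also assigns a synchronicity of 0.84 at the transition state, and along the path the bonds change in one stage. As to the place of the saddle point on the path, the blind forecast that the transition state would be central holds: the saddle point is central.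

Does H4 carry charge on its way? The analysis finds 0.10 e on H4 at the reactant end of the path and 0.00 e on H4 at the transition state.

What does the step cost? For the energies, what follows is electronic energy at ωB97M-V/def2-TZVP on geometries from B3LYP-D3(BJ)/def2-SVP in the gas phase wherever nothing else is named, with each barrier counted from the minimum at the reactant end of the path. Between its two ends the step has a 5.5 kcal/mol reaction energy in electronic energy between the minima at the two ends of the path at ωB97M-V/def2-TZVP//B3LYP-D3(BJ)/def2-SVP in the gas phase. Two other functionals come in beside the reference one. One yields a 52.1 kcal/mol barrier in electronic energy above the minimum at the reactant end of the path at B3LYP-D3(BJ)/def2-SVP in the gas phase. Another yields a 57.1 kcal/mol barrier in electronic energy above the minimum at the reactant end of the path at M06-2X/def2-TZVP//B3LYP-D3(BJ)/def2-SVP in the gas phase. The reference value is a 55.7 kcal/mol barrier in electronic energy above the minimum at the reactant end of the path at ωB97M-V/def2-TZVP//B3LYP-D3(BJ)/def2-SVP in the gas phase. Against this value, the blind forecast of 35.0 kcal/mol for the barrier in electronic energy above the minimum at the reactant end of the path at ωB97M-V/def2-TZVP//B3LYP-D3(BJ)/def2-SVP in the gas phase came out 20.7 kcal/mol too low.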